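Start with the drawing: `C[N+:5]([B-:6](F)(F)[CH2:2][C:8](c1cc(F)cc(F)c1)=[CH2:9])=[CH2:7]>>C[N:5]([B:6](F)F)[CH2:7][CH2:9][C:8](c1cc(F)cc(F)c1)=[CH2:2]`. On the left, B6 carries two fluorine atoms and a methylene end, C2, and it is bonded to N5. N5 carries a methyl group and a double bond to another methylene end, C7. C2 is joined to C8, which bears a phenyl ring with two fluorine atoms and a double bond to a third methylene end, C9. N5 has a formal plus charge and B6 a formal minus charge.

The step drawn here, read from left to right, is a transfer of the allyl group from boron to the imine carbon within the adduct of an allylborane with an imine, over a ring of six, giving an aminoborane.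

Setting the two sides against each other, C9-C7 forms and C2-B6 breaks. C8-C2 rises to a double bond, while C9-C8 and N5-C7 each drop to a single bond. On the right, the formal charges are gone, and N5 holds the methyl group and a boron with two fluorine atoms. At the saddle point the reacting atoms form a ring of six, in a boat shape.

The saddle point and the minima on both sides were optimised at B3LYP-D3(BJ)/def2-SVP in gas phase, and every other level here is a single point on those geometries. Anyone planning around a barrier wants to see the level named beside it. How high is the climb, what is the energy of the whole step, and how far does each figure differ from level to level?

Unless something else is named, an energy here is an electronic energy at B3LYP-D3(BJ)/def2-SVP in the gas phase and a barrier is counted from the reactant at its lowest located minimum. In the calculation the step has a 12.7 kcal/mol barrier above the reactant at its lowest located minimum, in electronic energy at B3LYP-D3(BJ)/def2-SVP in the gas phase. Its two ends are separated by a reaction energy that comes to -24.6 kcal/mol between the reactant and the product, each at its lowest located minimum, in electronic energy at B3LYP-D3(BJ)/def2-SVP in the gas phase.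

The next level keeps the basis set and swaps the functional. Its single point gives a 15.8 kcal/mol barrier above the reactant at its lowest located minimum, in electronic energy at ωB97X-D/def2-SVP//B3LYP-D3(BJ)/def2-SVP in the gas phase. For the two ends of the step, the calculation has a reaction energy that comes to -26.4 kcal/mol between the reactant and the product, each at its lowest located minimum, in electronic energy at ωB97X-D/def2-SVP//B3LYP-D3(BJ)/def2-SVP in the gas phase. With B3LYP-D3(BJ)/def2-SVP as the reference, ωB97X-D/def2-SVP//B3LYP-D3(BJ)/def2-SVP gives a barrier, counted from the reactant at its lowest located minimum, that is 3.1 kcal/mol higher, in electronic energy in the gas phase.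

Now the functional stays and the basis set changes. This single point comes out with a 16.9 kcal/mol barrier above the reactant at its lowest located minimum, in electronic energy at ωB97X-D/def2-TZVP//B3LYP-D3(BJ)/def2-SVP in the gas phase. The two ends of the step stand apart by a reaction energy that comes to -25.6 kcal/mol between the reactant and the product, each at its lowest located minimum, in electronic energy at ωB97X-D/def2-TZVP//B3LYP-D3(BJ)/def2-SVP in the gas phase. With B3LYP-D3(BJ)/def2-SVP as the reference, ωB97X-D/def2-TZVP//B3LYP-D3(BJ)/def2-SVP gives a barrier, counted from the reactant at its lowest located minimum, that is 4.2 kcal/mol higher, in electronic energy in the gas phase.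

One further basis set remains with that same functional. Here the step has a 17.5 kcal/mol barrier above the reactant at its lowest located minimum, in electronic energy at ωB97X-D/6-311+G(d,p)//B3LYP-D3(BJ)/def2-SVP in the gas phase. Its two ends are separated by a reaction energy that comes to -24.0 kcal/mol between the reactant and the product, each at its lowest located minimum, in electronic energy at ωB97X-D/6-311+G(d,p)//B3LYP-D3(BJ)/def2-SVP in the gas phase. With B3LYP-D3(BJ)/def2-SVP as the reference, ωB97X-D/6-311+G(d,p)//B3LYP-D3(BJ)/def2-SVP gives a barrier, counted from the reactant at its lowest located minimum, that is 4.8 kcal/mol higher, in electronic energy in the gas phase.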